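In `C[CH-:2][NH+:8]=[CH2:3]` the nitrogen N8 carries a formal positive charge and one hydrogen, and it stands between two carbons. On one side is C2, drawn with a formal negative charge and bearing a methyl group and one hydrogen. On the other side is C3, an unsubstituted methylene end drawn with a double bond to N8. The second molecule, `C[CH2:6]O`, offers the carbon C6, which bears a methyl group, a hydroxyl group and the hydrogen H6. The product `C[CH:2]([NH:8][CH3:3])[CH:6](C)O` shows what has to happen between the two molecules. C6 is attached to C2 in the product, so the bond C6-C2 forms. The former H6 is found on C3, which has become a methyl group on nitrogen, so the bond C3-H6 forms and the bond C6-H6 breaks. The double bond drawn for C3-N8 drops to a single bond, and the formal charges on C2 and N8 are gone in the product. The hydroxyl group on C6 and both methyl groups pass through unchanged. The whole change is written as `C[CH-:2][NH+:8]=[CH2:3].C[CH2:6]O>>C[CH:2]([NH:8][CH3:3])[CH:6](C)O`. At the saddle point the reacting atoms C2, N8, C3, H6 and C6 form a ring of five atoms. The geometries of the saddle point and of the minima beside it were optimised at B3LYP-D3(BJ)/def2-SVP in the gas phase, and every other level enters as a single point on these structures. How high is the barrier for exchanging one carbon-hydrogen bond for another while a carbon-carbon bond is made? How does the answer depend on the level that is named with it? For the energies a convention is needed: barriers are counted from the separated molecules; unless something else is named they are given in electronic energy, in the gas phase, at B3LYP-D3(BJ)/def2-SVP. The optimisation's own level yields a barrier of 30.5 kcal/mol in electronic energy above the separated molecules at B3LYP-D3(BJ)/def2-SVP in the gas phase. Leaving out the dispersion correction gives a barrier of 36.2 kcal/mol in electronic energy above the separated molecules at B3LYP/def2-SVP//B3LYP-D3(BJ)/def2-SVP in the gas phase. For the part of that correction, at B3LYP-D3(BJ)/def2-SVP, in electronic energy, the D3(BJ) dispersion term lowers the barrier, counted from the separated molecules, by 5.7 kcal/mol. The next level in the series gives a barrier of 34.6 kcal/mol in electronic energy above the separated molecules at M06-2X/def2-TZVP//B3LYP-D3(BJ)/def2-SVP in the gas phase. Set against the level of the geometry, going from B3LYP-D3(BJ)/def2-SVP to M06-2X/def2-TZVP//B3LYP-D3(BJ)/def2-SVP, in electronic energy in the gas phase, raises the barrier, counted from the separated molecules, by 4.1 kcal/mol. The remaining level returns a barrier of 33.4 kcal/mol in electronic energy above the separated molecules at ωB97M-V/def2-TZVP//B3LYP-D3(BJ)/def2-SVP in the gas phase. For this level, going from B3LYP-D3(BJ)/def2-SVP to ωB97M-V/def2-TZVP//B3LYP-D3(BJ)/def2-SVP, in electronic energy in the gas phase, raises the barrier, counted from the separated molecules, by 2.9 kcal/mol.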